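Read as drawn, the reaction `O=C[C:2]([CH:6]=[CH2:9])=[CH2:1].CN(C)C(=O)C[CH:3]=[O:7]>>CN(C)C(=O)C[C@H:3]1[CH2:9][CH:6]=[C:2](C=O)[CH2:1][O:7]1` joins the diene `[CH2:9]=[CH:6][C:2](=[CH2:1])C=O`, which carries a formyl group on C2, to the aldehyde `CN(C)C(=O)C[CH:3]=[O:7]`. In the second member the aldehyde is `[O:7]=[CH:3]Cc1cccc(F)c1`. The aldehyde carbon C3 bears a hydrogen and a methylene, and that methylene bears either the dimethylcarbamoyl group or the 3-fluorophenyl group. The one change thus stands on the atom next to C3, one atom removed from the reacting carbon. Two bonds form, C9-C3 and C1-O7, and they close a six-membered ring. C3-O7 drops to a single bond, as do C9-C6 and C2-C1, while C6-C2 rises to a double bond.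

From the structures the forecaster reasoned that the amide carbonyl would withdraw electron density and make C3 a better acceptor for C9. The forecaster expected the aryl ring on its saturated carbon to do little to sharpen C3. It also reasoned that the amide dipole could give an electrostatic help that the aryl ring could not offer in the same way. The forecaster concluded that the dimethylcarbamoyl member would have the lower barrier, and it guessed a figure for the gap.

Unless something else is named, barriers are counted from the separated molecules and given in electronic energy, in the gas phase, at ωB97M-V/def2-TZVP//B3LYP-D3(BJ)/def2-SVP. The blind forecast that the dimethylcarbamoyl member would have the lower barrier holds: the barrier in electronic energy above the separated molecules at ωB97M-V/def2-TZVP//B3LYP-D3(BJ)/def2-SVP in the gas phase for the dimethylcarbamoyl member, 19.7 kcal/mol, is lower than that for the 3-fluorophenyl member, 20.9 kcal/mol. As for the size of the gap, the blind forecast of 1.5 kcal/mol for the gap by which the dimethylcarbamoyl member would lie below the other, both barriers taken in electronic energy above the separated molecules at ωB97M-V/def2-TZVP//B3LYP-D3(BJ)/def2-SVP in the gas phase, came out 0.3 kcal/mol too large, which counts as a hit. Read from one member to the other, the barrier in electronic energy above the separated molecules at ωB97M-V/def2-TZVP//B3LYP-D3(BJ)/def2-SVP in the gas phase of the 3-fluorophenyl member lies 1.2 kcal/mol above that of the dimethylcarbamoyl member.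

Now to the transition state of each member, where the reacting atoms form a ring of six atoms, exo in both. By bond order is meant the Wiberg bond order in the IAO basis, by charge the IAO charge, at B3LYP-D3(BJ)/def2-SVP. The changed group stands next to C3. The bond to ask about next is C9-C3, and then C1-O7, along with the charges on the atoms they join. The two members are about the same in the C9-C3 distance, the C1-O7 distance, the charge on C9, the charge on C1, the charge on C3 and the charge on O7, all at the transition state. Within the 3-fluorophenyl member, C9-C3 and C1-O7 are about equally far along at the transition state of the 3-fluorophenyl member. As to where the saddle point lies along the path, the transition state is central in both members.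

The step ends in `CN(C)C(=O)C[C@H]1CC=C(C=O)CO1` for one member and `O=CC1=CC[C@H](Cc2cccc(F)c2)OC1` for the other, and the reaction energy in electronic energy between the separate, relaxed molecules of the two sides at ωB97M-V/def2-TZVP//B3LYP-D3(BJ)/def2-SVP in the gas phase for the dimethylcarbamoyl member, -33.2 kcal/mol, and that for the 3-fluorophenyl member, -32.4 kcal/mol, are about the same. Finally, the barrier in electronic energy above the separated molecules at B3LYP-D3(BJ)/def2-SVP in the gas phase for the dimethylcarbamoyl member, 13.4 kcal/mol, is lower than that for the 3-fluorophenyl member, 14.8 kcal/mol.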